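`COC(=O)[C@@H]1[C@H](c2ccco2)[C@H:5]2[C:7](=O)[O:2][C@@H:9]1[CH:3]=[CH:1]2`

The reacting carbons C5 and C9 stand at the two ends of the lactone bridge. C5 is bonded to the carbonyl carbon C7, to C1 of the ring double bond, and to the ring carbon that bears the furyl group. C9 is bonded to the ring oxygen O2, to C3 of the same double bond, and to the ring carbon that bears the ester group. The reaction as drawn is `COC(=O)[C@@H]1[C@H](c2ccco2)[C@H:5]2[C:7](=O)[O:2][C@@H:9]1[CH:3]=[CH:1]2>>O=[C:7]=[O:2].COC(=O)[C@@H]1[C@H](c2ccco2)[CH:5]=[CH:1][CH:3]=[CH:9]1`. As drawn, from left to right, this step is a retro-Diels-Alder loss of carbon dioxide from the bicyclic adduct of a 2-pyrone and an alkene. In the drawing, C5-C7 and C9-O2 break, and C7 and O2 leave as carbon dioxide. C5-C1, C3-C9 and C7-O2 each rise to a double bond, and C1-C3 drops to a single bond.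

From these structures the forecaster reasoned that the stability of the extruded carbon dioxide would make the step accessible but not easy. The forecaster judged C9-O2 to be the more polar and the weaker of the two breaking bonds. Its stretching should place partial positive character on C9, while O2 should take on negative character. Cleaving C5-C7 would instead leave carbanionic character on C5 with less stabilisation. C9-O2 was therefore expected to run ahead of C5-C7. Both bonds should still be stretched in a single transition state, and the path should run in one stage. That transition state should be central, roughly midway in bond stretching.

Barriers are counted from the minimum at the reactant end of the path; unless something else is named they are given in electronic energy, in the gas phase, at B3LYP-D3(BJ)/def2-SVP. By bond order is meant the Wiberg bond order in the IAO basis, by charge the IAO charge.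

Where along the path does the transition state lie? The transition state lies at 52% of the stretch of the path in which the bonds change. At the saddle point the bonds to read are C5-C7 and C9-O2: at 52% of the stretch of the path in which the bonds change the electronic energy at B3LYP-D3(BJ)/def2-SVP in the gas phase is 33.6 kcal/mol above the minimum at the reactant end of the path, with C5-C7 at 1.77 Å (bond order 0.60), C9-O2 at 2.22 Å (0.26). As for the balance of the bond changes, the blind forecast that the transition state would be central holds: judged by how far the bond changes have come at the transition state, 54% on average (under 40% early, over 60% late), the transition state is central; the per cent of the stretch says where it lies on the way, which is another measure.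

How high is the climb? The calculation gives a barrier in electronic energy above the minimum at the reactant end of the path at ωB97M-V/def2-TZVP//B3LYP-D3(BJ)/def2-SVP in the gas phase that comes to 40.4 kcal/mol, beside a barrier in electronic energy above the minimum at the reactant end of the path at B3LYP-D3(BJ)/def2-SVP in the gas phase that comes to 33.6 kcal/mol. The blind forecast of 31.0 kcal/mol for the barrier in electronic energy above the minimum at the reactant end of the path at B3LYP-D3(BJ)/def2-SVP in the gas phase came out 2.6 kcal/mol too low.

Do C9-O2 and C5-C7 change together or one after the other? The blind forecast that C9-O2 would change before C5-C7 along the path holds: along the path C9-O2 changes before C5-C7. C9-O2 is half changed at 38% of the stretch of the path in which the bonds change, and C5-C7 is half changed at 61% of that stretch. The blind forecast that the path would run in one stage holds: along the path the bonds change in one stage.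

Past the saddle point, C5-C7 and C9-O2 remain the bonds to read: at 100% of the stretch of the path in which the bonds change the electronic energy at B3LYP-D3(BJ)/def2-SVP in the gas phase is 13.8 kcal/mol above the minimum at the reactant end of the path, with C5-C7 at 2.38 Å (bond order 0.08), C9-O2 at 2.53 Å (0.02). At 100% of that stretch the path is not yet at its end: the energy there lies 21.5 kcal/mol above the minimum at the product end of the path. The step comes with a -7.7 kcal/mol reaction energy in electronic energy between the minima at the two ends of the path at B3LYP-D3(BJ)/def2-SVP in the gas phase.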